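Two bonds have to be dealt with in `FC(F)(F)[S@:9]([CH2:1][CH:6]=[CH2:4])=[O:3]>>FC(F)(F)[S:9][O:3][CH2:4][CH:6]=[CH2:1]`. C4-O3 forms. C1-S9 breaks. The starting material is an allyl sulfoxide. Its sulfur, S9, is drawn with a defined configuration and carries the sulfoxide oxygen O3, a trifluoromethyl group and the allyl chain, attached through the methylene carbon C1. From C1 the chain runs to the middle carbon C6, which bears one hydrogen, and ends at the terminal methylene carbon C4, double-bonded to C6. The chain carries no other group. At the transition state the reacting atoms S9, O3, C4, C6 and C1 form a ring of five atoms. In the same step C4-C6 drops to a single bond, C6-C1 rises to a double bond and S9-O3 drops to a single bond. The product is an allyl sulfenate ester: C4 now bears oxygen, C1 is the new terminal methylene carbon, and S9 has two single bonds, to O3 and the trifluoromethyl group.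

32 reactions that we have computed ourselves make up a card (a summary in numbers, counted over reactions of one class) of this reaction's class: each is, as drawn, a [2,3]-sigmatropic rearrangement of an allylic sulfoxide or selenoxide (the Mislow-Evans type); these reactions all start from allyl methyl sulfoxide, an allyl methyl sulfoxide with a group on the middle carbon, an (E) group on the far end carbon or two methyl groups on the far end carbon of the allyl part, or a sulfoxide with an unsubstituted allyl group and a carbon group other than methyl on sulfur; their size: 6 to 11 non-hydrogen atoms in all. Measured from the minimum at the reactant end of the path, every barrier here is an electronic energy at ωB97M-V/def2-TZVP//B3LYP-D3(BJ)/def2-SVP in the gas phase. The card's barriers have a median of 25.6 kcal/mol; eight of ten lie between 23.8 kcal/mol and 28.6 kcal/mol. The card checks itself: one member is left out and estimated by the median of the rest, and so each in turn; the mean miss is 1.6 kcal/mol, and 75% of the members are met within two kcal/mol. The other members' median gives this reaction 25.6 kcal/mol. The barrier that the calculation finds for this reaction is 23.2 kcal/mol. That lies under the lower end of the span of the card's middle eight tenths. Estimate and calculation lie 2.4 kcal/mol apart, the estimate too high; on the mean the card errs by 1.6 kcal/mol, so this miss is the larger. At the saddle point, C4-O3 spans 2.02 Å to 2.12 Å over the card's middle eight tenths, is estimated at 2.07 Å and calculated at 2.17 Å; C1-S9 spans 2.42 Å to 2.54 Å over the card's middle eight tenths, is estimated at 2.49 Å and calculated at 2.46 Å.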